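What do the structures show around the atoms that will react? The starting molecule `CC[C:8]1=[CH:4][CH2:5][N:3]=[N:1][C@H:2]1c1ccccc1` carries a phenyl group on C2, and C2 also holds one hydrogen and stands between N1 and C8. C8 carries an ethyl group and is doubly bonded to C4. C4 holds one hydrogen, and C5 is a methylene carbon bonded to N3. N1 and N3 are joined by a double bond. The ring of this molecule has six atoms, four of carbon and two of nitrogen. The second drawing, `CC[C:8]1=[CH:4][CH2:5][N:3]=[N:1][C@@H:2]1c1ccccc1`, joins the same atoms in the same way and carries the opposite sense at C2, the one stereocentre of the ring.

Which bonds have to change? C5-N3 breaks and C2-N1 breaks, and the two nitrogen atoms leave as `[N:3]#[N:1]`, with N1-N3 going from a double to a triple bond. In the carbon chain that remains, C5-C4 rises to a double bond, C8-C2 rises to a double bond and C4-C8 drops to a single bond. Four carbons in a row now carry two double bonds.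

Where, then, is the fork? With labels, the E-alkene path is `CC[C:8]1=[CH:4][CH2:5][N:3]=[N:1][C@H:2]1c1ccccc1>>CC/[C:8]([CH:4]=[CH2:5])=[CH:2]\c1ccccc1.[N:3]#[N:1]` and the Z-alkene path is `CC[C:8]1=[CH:4][CH2:5][N:3]=[N:1][C@@H:2]1c1ccccc1>>CC/[C:8]([CH:4]=[CH2:5])=[CH:2]/c1ccccc1.[N:3]#[N:1]`. The two drawings of the starting molecule are mirror images, and either enantiomer can take either path. Both paths change the same bonds at the same atoms, and they part by name: the E-alkene path ends in `[CH2:5]=[CH:4]/[C:8](=[CH:2]/c1ccccc1)CC`, the Z-alkene path in `[CH2:5]=[CH:4]/[C:8](=[CH:2]\c1ccccc1)CC`. The phenyl group on C2 and the ethyl group on C8 end up in one arrangement or the other about the new double bond. Three questions stay open. How high is the barrier on each path? How far have the breaking bonds come at each transition state? And what do the two products give in energy?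

Heights come in here. For all of them, the level is ωB97M-V/def2-TZVP//B3LYP-D3(BJ)/def2-SVP in the gas phase and the energies are given in electronic energy, unless something else is named; a barrier is counted from the reactant at its lowest located minimum.

How high does each transition state stand above the ring? Taking the two paths in turn, from the Z-alkene path to the E-alkene path the barrier in electronic energy above the reactant at its lowest located minimum at ωB97M-V/def2-TZVP//B3LYP-D3(BJ)/def2-SVP in the gas phase goes down by 2.7 kcal/mol, from 14.8 kcal/mol to 12.1 kcal/mol. Set against the fork drawn from the structures, the E-alkene path is favoured over the Z-alkene path, of the paths computed.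

Do the breaking bonds separate the two transition states? Two bonds are in question on each path: C5-N3 at the methylene end of the ring, and C2-N1 at the carbon with the phenyl group. For how far they have come, by bond order is meant the Wiberg bond order in the IAO basis, at B3LYP-D3(BJ)/def2-SVP. Set side by side at the saddle point, the two paths are about the same in the mean share of their change in bond order that the two breaking bonds have made, the share of its change in bond order that C5-N3 has made, the share of its change in bond order that C2-N1 has made and the synchronicity, all at the transition state.

Where on the way from the ring to the products does each saddle point stand? The transition state is early in both paths.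

What do the two products give? The reactions differ in the arrangement about C8-C2, and each releases the same small molecule. From the ring to the separate products, the reaction energy in electronic energy between the separate, relaxed molecules of the two sides at ωB97M-V/def2-TZVP//B3LYP-D3(BJ)/def2-SVP in the gas phase on the Z-alkene path, -36.0 kcal/mol, and that on the E-alkene path, -36.5 kcal/mol, are about the same.

One question remains: how do the two saddle points compare when they are weighed with the method that produced their geometries? The barrier in electronic energy above the reactant at its lowest located minimum at B3LYP-D3(BJ)/def2-SVP in the gas phase on the E-alkene path, 9.2 kcal/mol, is lower than that on the Z-alkene path, 10.3 kcal/mol.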